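How far along its path does the saddle point of the step below lie, and does that position go with the reaction energy, inside its class and from class to class?

The groups at the reacting atoms can be read straight off the drawn reaction, `C[C:1]1=[CH:4][CH2:9][N:8]=[N:3][CH2:5]1>>C[C:1]([CH:4]=[CH2:9])=[CH2:5].[N:8]#[N:3]`. The one substituent in the reactant, `C[C:1]1=[CH:4][CH2:9][N:8]=[N:3][CH2:5]1`, is a methyl group, and it stands on C1. C1 is an alkene carbon, doubly bonded to C4, and C4 carries one hydrogen and no other group. C5 and C9 are methylene carbons, each with two hydrogens and no substituent. C5 is bonded to N3, C9 is bonded to N8, and N3 and N8 are joined by a double bond; neither nitrogen bears a hydrogen or a group. The ring is six-membered and runs C1, C4, C9, N8, N3, C5 and back to C1. The two carbons on the nitrogens differ in what stands next to them: beside C5 lies the methyl-bearing alkene carbon C1, and beside C9 lies the alkene carbon C4, which has no substituent.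

The step drawn here, read from left to right, is a retro-Diels-Alder loss of dinitrogen from a 3,6-dihydropyridazine to a diene.

Two bonds break: C9-N8 and C5-N3. No new connection between atoms arises, and every other change is a change of order among bonds already present. N3-N8 rises to a triple bond, and the two nitrogens leave as dinitrogen, `N#N`. C9-C4 rises to a double bond, C1-C5 rises to a double bond, and C4-C1 drops to a single bond. The diene `[CH2:9]=[CH:4][C:1](=[CH2:5])C` holds the four carbons C9, C4, C1 and C5 as one chain, with C9 and C5 as its methylene ends. The methyl group stays on C1, which is now an inner carbon of that chain, bonded to C4 and C5. The six ring atoms have parted into a chain of four carbons and a molecule of two nitrogens, and neither product holds a ring.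

A bond's progress is the share made of its change in Wiberg bond order from end to end of the path; the energies, electronic, in the gas phase, at B3LYP-D3(BJ)/def2-SVP, count from the minimum at the reactant end of the path. The barrier comes to 10.8 kcal/mol, the reaction energy to -29.8 kcal/mol. The saddle point has C9-N8 at 1.84 Å (bond order 0.58) and C5-N3 at 1.85 Å (bond order 0.58). 40%: so far, on the mean, the two breaking bonds have come at the saddle point; over 274 steps of the class, computed alike, the median is 38%, and the middle eight tenths run from 35% to 41%: this step lies at the upper edge of that span, within a point of its end. Of these steps the half with a reaction energy of -31.5 kcal/mol or under has its saddle points at a median of 38%, the other half at 39%: within a point of each other: in this class the two halves do not part; this step is of the less downhill half. Over 87 classes computed alike the classes' saddle points lie at a median of 27% in the most downhill third of the classes, by their median reaction energies (-107.9 kcal/mol to -31.5 kcal/mol), of 39% in the middle third and of 51% in the third at the uphill end (-9.5 kcal/mol to +39.7 kcal/mol); this step's class, at -31.5 kcal/mol, stands in the first third; for related steps textbooks know this direction, the more downhill the earlier the saddle point, as the Hammond postulate. In this step's class the bonds have come within 3 points of the class's median in eight of ten or more of the steps: so much to allow for on a next step of the class.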